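Let us start with what stands on the board. The first partner is `C=[C:2]=[N:4][CH:9]=[CH2:7]`, the second is `[H][H]`. C2 is the middle carbon of a cumulated unit: on one side it carries a double bond to a terminal methylene group, on the other a double bond to N4. N4 is singly bonded to C9, and C9 is doubly bonded to the terminal methylene carbon C7. We want to reach `C=[CH:2]/[N:4]=[CH:9]\[CH3:7]`. Reading the two drawings against each other, C2-Ha forms and C7-Hb forms, while Ha-Hb breaks. C2-N4 drops to a single bond. C9-N4 rises to a double bond. C7-C9 drops to a single bond. The outer methylene group on C2 keeps its double bond, and C7 ends up as a methyl carbon. The reacting atoms close a ring of six at the transition state.

What would one expect from the drawings alone? The forecaster reasoned that six electrons move round a closed loop, so it expected a single transition state with no intermediate. The forecaster thought that the central carbon of the cumulene would be electrophilic and that C7 would be enamine-like. On that polarisation it expected the hydrogen molecule to split unevenly, with Ha drawn to C2 ahead of Hb settling on C7. The forecaster argued that a strong nonpolar bond should have to stretch before the new bonds pay anything back, which would push the saddle point toward the product side. It also reasoned that the step should release energy, which would pull the saddle point the other way. Weighing the two, the forecaster concluded that the transition state would be central. It expected a costly barrier, eased somewhat by the polarisation.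

Now we walk the path, and we need two conventions. For the energies, unless something else is named, an energy here is an electronic energy at B3LYP-D3(BJ)/def2-SVP in the gas phase, and a barrier is counted from the complex of the two partners. For the bonding, bond orders are Wiberg bond orders in the IAO basis and charges are IAO charges.

We stop close to the top and look at the three bonds around the two hydrogens: at 49% of the stretch of the path in which the bonds change the electronic energy at B3LYP-D3(BJ)/def2-SVP in the gas phase is 22.3 kcal/mol above the complex of the two partners, with C7-Hb at 1.73 Å (bond order 0.24), C2-Ha at 1.61 Å (0.28), Ha-Hb at 0.88 Å (0.64). For the top itself the calculation gives a barrier of 22.4 kcal/mol in electronic energy above the complex of the two partners at B3LYP-D3(BJ)/def2-SVP in the gas phase. Single points on the same geometries yield a barrier of 27.8 kcal/mol in electronic energy above the complex of the two partners at ωB97M-V/def2-TZVP//B3LYP-D3(BJ)/def2-SVP in the gas phase. On the height, then, the blind forecast of 33.0 kcal/mol for the barrier in electronic energy above the complex of the two partners at B3LYP-D3(BJ)/def2-SVP in the gas phase lies 10.6 kcal/mol over the calculated value.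

Where does the saddle point sit? The blind forecast that the transition state would be central does not hold: judged by how far the bond changes have come, the transition state is early.

Next we look at the product end, again at the two carbon-hydrogen contacts and the gap between Ha and Hb: at 99% of the stretch of the path in which the bonds change the electronic energy at B3LYP-D3(BJ)/def2-SVP in the gas phase is 19.7 kcal/mol below the complex of the two partners, with C7-Hb at 1.15 Å (bond order 0.88), C2-Ha at 1.13 Å (0.88), Ha-Hb at 1.57 Å (0.03).

How many stages lie between those two stops? The blind forecast that the path would run in one stage holds: along the path the bonds change in one stage.

That leaves the sequence of the two new bonds, and here the forecast that C2-Ha would change before C7-Hb along the path stays open: the calculation does not settle it.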